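`COC(=O)[C:4]1=[CH:5][CH:1]=[CH:3][CH2:6][S:7]1>>COC(=O)[C:4](/[CH:5]=[CH:1]\[CH:3]=[CH2:6])=[S:7]`

`c1ccc([C:4]2=[CH:5][CH:1]=[CH:3][CH2:6][S:7]2)cc1>>c1ccc([C:4](=[S:7])/[CH:5]=[CH:1]\[CH:3]=[CH2:6])cc1`

The two reactions shown share their class: either one, taken from left to right as drawn, is a six-electron ring opening of a 2H-thiopyran, in which the bond from sulfur to the saturated ring carbon breaks, to an open-chain thiocarbonyl compound with a cis middle double bond.

The single change between the two reactions is the group on C4: the methoxycarbonyl member carries a methoxycarbonyl group there, the phenyl member a phenyl group. On the left-hand side of each reaction stands a six-membered ring that runs from S7 through C4, C5, C1, C3 and C6 back to S7, with C6 as its methylene carbon. On the right-hand side stands an open chain of these six atoms, with S7 at one end, on C4, and C6 as a methylene end at the other. In both members the S7-C6 bond breaks. S7-C4, C6-C3 and C1-C5 each rise to a double bond. C3-C1 and C5-C4 each drop to a single bond. The varied group is bonded to C4 on both sides, so it sits directly on an atom whose bonds change: on the left-hand side C4 is a ring carbon between S7 and C5, on the right-hand side the thiocarbonyl carbon of the chain. On the left-hand side C6, the other atom of the broken bond, stands two bonds from C4, through S7.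

One definition serves both members: right-hand side less left-hand side, taken between the reactant and the product, each at its lowest located minimum; two reaction energies within 1.0 kcal/mol of each other are too close to call; otherwise the more negative one is named as the lower; the four numbers rest on the structures optimised at B3LYP-D3(BJ)/def2-SVP; only the level changes; the reaction energies stay electronic and in the gas phase. Taken at M06-2X/def2-TZVP, the reaction energy is 24.2 kcal/mol in the methoxycarbonyl member's case and 18.6 kcal/mol in the phenyl member's; the difference comes to 5.6 kcal/mol, and the lower value belongs to the phenyl member. The methoxycarbonyl member has a reaction energy of 25.3 kcal/mol at ωB97M-V/def2-TZVP, the phenyl member one of 19.2 kcal/mol, so that the phenyl member lies 6.1 kcal/mol lower. On paper, the phenyl member's reaction forwards and the methoxycarbonyl member's backwards add up to an exchange, whose energy is the phenyl member's reaction energy less the methoxycarbonyl member's. The step from M06-2X/def2-TZVP to ωB97M-V/def2-TZVP changes the reaction energy of the methoxycarbonyl member by +1.1 kcal/mol and that of the phenyl member by +0.6 kcal/mol: the difference goes from -5.6 kcal/mol to -6.1 kcal/mol, a change of 0.5 kcal/mol. In this class, where 263 pairs of 242 reactions are counted, this change of level shifts a reaction energy by 1.4 kcal/mol and the difference within a pair by 0.3 kcal/mol, median sizes; in eight pairs out of ten the difference changes by at most 0.5 kcal/mol; of 221 pairs with a lower member at M06-2X/def2-TZVP, that member is still the lower at ωB97M-V/def2-TZVP in 217, the other one in none, and the call is too close in 4; that count includes this pair. If the pair is a new one of this class, no correction is applied: the difference at M06-2X/def2-TZVP is taken over at ωB97M-V/def2-TZVP, and eight times out of ten that misses by 0.5 kcal/mol or less; the ranking is kept in 217 of 221 ranked pairs; the 0.3 kcal/mol of a difference compares with 1.4 kcal/mol for a reaction energy on its own: at least double; the counts compare one setting with the other and give no verdict on either level. For this pair the rule is off by 0.5 kcal/mol, a miss within the 0.5 kcal/mol that covers eight pairs in ten; at M06-2X/def2-TZVP as at ωB97M-V/def2-TZVP, the lower reaction energy belongs to the phenyl member.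

How often such an estimate holds was counted on some computed cases of the class; for further cases it may hold less often.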